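We start at the board with what sits on the reacting atoms in `COC(=O)[N-:9]/[N+:6](C)=[N:1]/C.c1coc([C:2]#[CH:4])n1>>COC(=O)[N:9]1[N:6](C)[N:1](C)[CH:4]=[C:2]1c1ncco1`. N9 bears the methoxycarbonyl group and a formal negative charge. N6 bears a methyl group and a formal positive charge, and N1 bears another methyl group. On the alkyne, C2 bears the oxazole ring and C4 bears a hydrogen. Two new bonds must form, N1-C4 and N9-C2, and they close a ring of five atoms. N1-N6 drops to a single bond, and C4-C2 goes from a triple to a double bond.

The step drawn here, read from left to right, is a 1,3-dipolar cycloaddition of an azimine to an alkyne.

How high should the climb be? The forecaster reasoned that no strong acceptor activates the alkyne and that the methoxycarbonyl group stabilises the dipole. It concluded that the barrier should not be very low. The forecaster argued that a triple bond and a dipolar nitrogen-nitrogen pi system are traded for two new nitrogen-carbon sigma bonds, so the reaction energy should be strongly negative. It expected lone pair repulsion along the three ring nitrogens and the lost conjugation of the anion to temper this.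

Now we need a common footing. Unless something else is named, an energy here is an electronic energy at ωB97M-V/def2-TZVP on geometries from B3LYP-D3(BJ)/def2-SVP in the gas phase, and a barrier is counted from the separated molecules. The calculation gives a barrier of 10.0 kcal/mol in electronic energy above the separated molecules at ωB97M-V/def2-TZVP//B3LYP-D3(BJ)/def2-SVP in the gas phase. The blind forecast of 15.0 kcal/mol for the barrier in electronic energy above the separated molecules at ωB97M-V/def2-TZVP//B3LYP-D3(BJ)/def2-SVP in the gas phase was 5.0 kcal/mol too high.

Next we take the other starting point, where we find a barrier of 18.1 kcal/mol in electronic energy above the complex of the two partners at ωB97M-V/def2-TZVP//B3LYP-D3(BJ)/def2-SVP in the gas phase. For the geometries themselves, counted from the complex of the two partners the barrier in electronic energy at B3LYP-D3(BJ)/def2-SVP in the gas phase is 10.5 kcal/mol higher than counted from the separated molecules. Keep basis-set superposition in mind: with a double-zeta basis, partners that sit close use each other's basis functions, so the complex and the saddle point both come out a few kcal/mol too low relative to the separated molecules.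

Let us now hold the structures still and change the method. Going through the methods in turn, keeping the structures of the saddle point and of the minima on both sides as B3LYP-D3(BJ)/def2-SVP gave them, the barrier in electronic energy above the separated molecules in the gas phase is 3.9 kcal/mol at B3LYP-D3(BJ)/def2-SVP, 13.0 kcal/mol at B3LYP/6-31G(d), 4.0 kcal/mol at B3LYP-D3(BJ)/6-31G(d) and 10.0 kcal/mol at ωB97M-V/def2-TZVP. We can set two of these against the level of the geometries. In electronic energy in the gas phase, the change from B3LYP-D3(BJ)/def2-SVP to B3LYP/6-31G(d)//B3LYP-D3(BJ)/def2-SVP raises the barrier, counted from the separated molecules, by 9.1 kcal/mol. Beside that, in electronic energy in the gas phase, the change from B3LYP-D3(BJ)/def2-SVP to B3LYP-D3(BJ)/6-31G(d)//B3LYP-D3(BJ)/def2-SVP moves the barrier, counted from the separated molecules, by 0.1 kcal/mol, which counts as about the same.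

That leaves the far end of the step, with the ring closed. The path ends with a reaction energy in electronic energy between the minima at the two ends of the path at ωB97M-V/def2-TZVP//B3LYP-D3(BJ)/def2-SVP in the gas phase that comes to -55.6 kcal/mol. It also shows a reaction energy in electronic energy between the minima at the two ends of the path at B3LYP-D3(BJ)/def2-SVP in the gas phase that comes to -54.8 kcal/mol. The two sides show a reaction energy in electronic energy between the separate, relaxed molecules of the two sides at ωB97M-V/def2-TZVP//B3LYP-D3(BJ)/def2-SVP in the gas phase that comes to -65.1 kcal/mol. The blind forecast of -45.0 kcal/mol for the reaction energy in electronic energy between the separate, relaxed molecules of the two sides at ωB97M-V/def2-TZVP//B3LYP-D3(BJ)/def2-SVP in the gas phase was 20.1 kcal/mol too high.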